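How far have the three changing bonds of this step come at its transition state, and how high does that point lie? The step is drawn as `[F:5][C:4][Cl:6].C[SiH:1](C)c1cccc([N+](=O)[O-])c1>>C[Si:1](C)(c1cccc([N+](=O)[O-])c1)[C@H:4]([F:5])[Cl:6]`. Partner A is `[F:5][C:4][Cl:6]`, which bears C4, F5 and Cl6, and partner B is `C[SiH:1](C)c1cccc([N+](=O)[O-])c1`, which bears Si1 and H1. The step drawn here, read from left to right, is an insertion of a singlet carbene into the Si-H bond of a hydrosilane.

The structures show what has to change. In partner A, C4 carries two substituents, F5 and Cl6. In partner B, Si1 carries two methyl groups, H1 and a benzene ring, and a nitro group stands meta to silicon on that ring. In the product, C4 carries four substituents: F5, Cl6, Si1 and the former H1. Two bonds form, C4-Si1 and C4-H1, and one breaks, Si1-H1. H1 thus moves from silicon to carbon while silicon itself becomes attached to carbon. Two questions are open at once: do the two new bonds on C4 grow at the same pace, and how much of the Si1-H1 bond survives at the saddle point?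

Distances come next. The optimised saddle point has lengths of 2.27 Å for C4-Si1 and 1.76 Å for C4-H1 and 1.56 Å for Si1-H1 at the transition state. For comparison, the ends of the path hold Si1-H1 measuring 1.50 Å at the reactant end of the path, C4-Si1 measuring 1.92 Å at the product end of the path and C4-H1 measuring 1.10 Å.

Bond orders turn these distances into progress. Charges are IAO charges and bond orders are Wiberg bond orders in the IAO basis, at B3LYP-D3(BJ)/def2-SVP. Of the two new bonds, the bond order of C4-Si1 at the transition state, 0.36, and that of C4-H1, 0.32, are about the same. The breaking bond shows a bond order of 0.60 for Si1-H1 at the transition state. In terms of progress, C4-Si1 has covered 43% of the way to its product bond order, C4-H1 has covered 33% of the way to its product bond order, and Si1-H1 has covered 34% of the way to its product bond order. At the transition state, Si1-H1 and C4-H1 are about equally far along. On average the three forming and breaking bonds stand at 36% of their change in bond order at the transition state, and this is an early transition state. The path runs in one stage.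

What of the two halogen bonds on C4, drawn single on both sides? The same structure contains a bond order of 1.09 for F5-C4 at the transition state and a bond order of 1.12 for C4-Cl6.

Which partner gives electrons to the other on the way up? Partner B has given up 0.16 e of charge at the transition state, and partner A has taken up 0.16 e of charge at the transition state. On the orbital side, the gap from the HOMO of partner A to the LUMO of partner B at B3LYP-D3(BJ)/def2-SVP, 5.1 eV, is larger than the gap from the HOMO of partner B to the LUMO of partner A at B3LYP-D3(BJ)/def2-SVP, 4.6 eV.

How high is the climb, and where does the step end? Unless the sentence names something else, read every energy as electronic energy at B3LYP-D3(BJ)/def2-TZVP on geometries from B3LYP-D3(BJ)/def2-SVP in the gas phase and every barrier as measured from the complex of the two partners. The calculation gives a barrier of 6.3 kcal/mol in electronic energy above the complex of the two partners at B3LYP-D3(BJ)/def2-TZVP//B3LYP-D3(BJ)/def2-SVP in the gas phase. The step closes with a reaction energy of -68.1 kcal/mol in electronic energy between the minima at the two ends of the path at B3LYP-D3(BJ)/def2-TZVP//B3LYP-D3(BJ)/def2-SVP in the gas phase.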